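Where along its path does the saddle point of the step `C[C@H](F)[CH:7]=[O+:9][BH3-:6]>>C[C@H](F)[CH2:7][O:9][BH2:6]` lie, and how does it stand among the steps of its class?

H6-C7 forms and B6-H6 breaks; these are the two bonds that have to be made and broken as drawn. As drawn, from left to right, this step is a hydride shift from boron to carbon in the Lewis adduct of a borane and a carbonyl compound.

The reactant `[BH3-:6][O+:9]=[CH:7][C@H](C)F` is one molecule with two formal charges, a plus on O9 and a minus on B6. O9 carries a double bond to C7 and a single bond to B6. B6 bears three hydrogens, H6 among them, and O9 is its only other neighbour, which gives boron four neighbours in all. C7 bears one hydrogen of its own, O9 and one carbon neighbour, three neighbours in all. That carbon neighbour has no label. It bears a fluorine atom, a methyl group and a hydrogen, and it is a stereocentre, drawn with the same configuration on both sides of the arrow. The fluorine therefore stands on the atom next to C7 and has no bond to C7 itself.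

The product `[BH2:6][O:9][CH2:7][C@H](C)F` is again one molecule, now with no formal charges. The former H6 is bonded to C7, which bears two hydrogens, O9 and the same carbon neighbour, four neighbours in all. C7-O9 drops to a single bond. B6 keeps two hydrogens and O9, three neighbours in all. B6-O9 is drawn single on both sides of the arrow, and O9 links C7 and B6 through two single bonds in the product.

B6 and C7 are both attached to O9 in the reactant, so H6 passes between two atoms that share one neighbour. The chain of carbon, oxygen and boron atoms stays connected as drawn, and H6 is the one atom that changes its partner. What remains is how far H6-C7 and B6-H6 have come at the saddle point of the path that links these two structures.

A bond's progress is the share made of its change in Wiberg bond order from end to end of the path; the energies, electronic, in the gas phase, at B3LYP-D3(BJ)/def2-SVP, count from the minimum at the reactant end of the path. 14.4 kcal/mol is the barrier, -42.0 kcal/mol the reaction energy. The saddle point in numbers: H6-C7 2.09 Å (bond order 0.06) and B6-H6 1.24 Å (bond order 0.88). On the mean the two forming and breaking bonds have come 8% of their way at the saddle point; the 238 steps of its class computed alike show a median of 9%, eight of ten between 5% and 13%: this step lies inside that span. Up to a reaction energy of -37.7 kcal/mol, their median, these steps make up the more downhill half, with saddle points at a median of 11%; the other half at 8%: 3 points apart, the more downhill half the further along, but step by step the tie is weak (a correlation of -0.25 between reaction energy and progress; short of -0.50): in this class the two halves do not part clearly; this step is of the more downhill half. Its class beside two others computed alike, in the order of their median reaction energies; each gives that median and the median of how far the bonds have come at the saddle points: this step's own class, 238 steps: -37.7 kcal/mol, 9%; 61 steps of the kind a 1,3-dipolar cycloaddition of a diazo compound to a nitrile: -9.4 kcal/mol, 33%; 117 steps of the kind a four-centre beta-elimination of a 2-substituted ethylsilane: -7.2 kcal/mol, 54%. On a next step of this step's class allow for 4 points to either side of the class's median: eight of ten or more of its steps lie within that.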